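Begin with what sits on the atoms that react. In `CO[C:2](C)=[C:5]=O`, C2 carries a methoxy group and a methyl group and is doubly bonded to C5, the middle carbon of that ketene. In `CCC=[C:8]=[O:9]`, the middle carbon C8 is doubly bonded to O9 on one side and, on the other, to the carbon that bears the ethyl group. The product `CC/C=[C:8]1/[O:9][C:5](=O)[C@:2]1(C)OC` has a four-membered ring of C2, C5, O9 and C8. Two bonds form: C2-C8 and C5-O9. C2-C5 drops to a single bond, and C8-O9 drops to a single bond. C5 keeps its double bond to its own oxygen, and C8 keeps its double bond to the carbon with the ethyl group, now outside the ring. The step drawn here, read from left to right, is a [2+2] cycloaddition of two ketenes to a 4-alkylidene beta-lactone (the diketene type).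

What has to be known before a barrier for this saddle point can be quoted? Its level, to start with. The saddle point and the minima on both sides were optimised at B3LYP-D3(BJ)/def2-SVP, and each other level named here is a single-point energy on those geometries. The level is B3LYP-D3(BJ)/def2-SVP in the gas phase and the energies are given in electronic energy, unless something else is named; a barrier is counted from the separated molecules. Two questions remain open. By how much does the barrier differ from one level to the next, and in which direction? And how much of it hangs on the dispersion term?

Start with that term: at B3LYP-D3(BJ)/def2-SVP, in electronic energy, the D3(BJ) dispersion term lowers the barrier, counted from the separated molecules, by 8.1 kcal/mol. Next, what does a change of basis set alone do? Here, going from B3LYP-D3(BJ)/def2-SVP to B3LYP-D3(BJ)/6-31G(d)//B3LYP-D3(BJ)/def2-SVP, in electronic energy in the gas phase, lowers the barrier, counted from the separated molecules, by 1.9 kcal/mol. What of a second functional on the same basis set? In this case, going from B3LYP-D3(BJ)/def2-SVP to PBE0-D3(BJ)/def2-SVP//B3LYP-D3(BJ)/def2-SVP, in electronic energy in the gas phase, lowers the barrier, counted from the separated molecules, by 1.1 kcal/mol. Two further levels share a third functional, each with a basis set of its own. For the first of them, going from B3LYP-D3(BJ)/def2-SVP to ωB97X-D/6-311+G(d,p)//B3LYP-D3(BJ)/def2-SVP, in electronic energy in the gas phase, raises the barrier, counted from the separated molecules, by 4.9 kcal/mol. For the second, going from B3LYP-D3(BJ)/def2-SVP to ωB97X-D/def2-TZVP//B3LYP-D3(BJ)/def2-SVP, in electronic energy in the gas phase, raises the barrier, counted from the separated molecules, by 5.9 kcal/mol.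

A shift is still a difference, and the sceptic wants the barriers themselves. How high is this one at each level? With the saddle point and the minima on both sides kept as optimised at B3LYP-D3(BJ)/def2-SVP, the barrier in electronic energy above the separated molecules in the gas phase comes to 13.1 kcal/mol at B3LYP-D3(BJ)/def2-SVP, 21.3 kcal/mol at B3LYP/def2-SVP, 11.2 kcal/mol at B3LYP-D3(BJ)/6-31G(d), 12.1 kcal/mol at PBE0-D3(BJ)/def2-SVP, 18.0 kcal/mol at ωB97X-D/6-311+G(d,p) and 19.0 kcal/mol at ωB97X-D/def2-TZVP.

Now the reaction energies: what energy separates the two ketenes from the product at each level? The calculation arrives at a -41.0 kcal/mol reaction energy in electronic energy between the separate, relaxed molecules of the two sides at B3LYP-D3(BJ)/def2-SVP in the gas phase. With the dispersion term left out, there stands a -34.6 kcal/mol reaction energy in electronic energy between the separate, relaxed molecules of the two sides at B3LYP/def2-SVP//B3LYP-D3(BJ)/def2-SVP in the gas phase. Next in the same order comes a -42.5 kcal/mol reaction energy in electronic energy between the separate, relaxed molecules of the two sides at B3LYP-D3(BJ)/6-31G(d)//B3LYP-D3(BJ)/def2-SVP in the gas phase. Then comes a -48.5 kcal/mol reaction energy in electronic energy between the separate, relaxed molecules of the two sides at PBE0-D3(BJ)/def2-SVP//B3LYP-D3(BJ)/def2-SVP in the gas phase. The two remaining levels bring, in turn, a -41.3 kcal/mol reaction energy in electronic energy between the separate, relaxed molecules of the two sides at ωB97X-D/6-311+G(d,p)//B3LYP-D3(BJ)/def2-SVP in the gas phase. The last entry in this series is a -40.7 kcal/mol reaction energy in electronic energy between the separate, relaxed molecules of the two sides at ωB97X-D/def2-TZVP//B3LYP-D3(BJ)/def2-SVP in the gas phase.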